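`CC(C)(C)[S@:7]([S:1][CH3:8])=[O:5]`

Reading the drawing: S7 carries a tert-butyl group, a double bond to O5, and S1; S1 carries the methyl carbon C8, and H8 is one of the three hydrogens on C8: `CC(C)(C)[S@:7]([S:1][CH3:8])=[O:5]>>[CH2:8]=[S:1].CC(C)(C)[S:7][OH:5]`.

As drawn, from left to right, this step is a syn elimination of a thiosulfinate over five centres, giving a thiocarbonyl compound and a sulfenic acid.

The left side is one molecule, the thiosulfinate `[CH3:8][S:1][S@:7](=[O:5])C(C)(C)C`, and S7 is its stereocentre as drawn. The right side is two molecules: thioformaldehyde, `[CH2:8]=[S:1]`, and the sulfenic acid `CC(C)(C)[S:7][OH:5]`, with the tert-butyl group on S7 and the former H8 on O5. H8 passes from C8 to O5: H8-C8 breaks and H8-O5 forms. S1-S7 breaks, which separates the two product molecules. C8-S1 rises to a double bond, and S7-O5 drops to a single bond. S7 ends up with two neighbours, the tert-butyl carbon and O5, and S1 ends up with C8 as its one neighbour.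

Both levels are run on one set of geometries, from B3LYP-D3(BJ)/def2-SVP; the energies are electronic, in the gas phase; by reaction energy is meant the difference between the separate, relaxed molecules of the two sides.

This step's reaction energy is 23.8 kcal/mol at B3LYP-D3(BJ)/def2-SVP and 26.6 kcal/mol at ωB97M-V/def2-TZVP, a shift of +2.8 kcal/mol.

In this class, with 83 steps counted, the shift has its median at +4.9 kcal/mol; +2.8 kcal/mol to +6.3 kcal/mol holds eight of ten; among those counted, this step lies at the lower end of that span.

As to a further step of the class, add 4.9 kcal/mol to the value at B3LYP-D3(BJ)/def2-SVP, and the result estimates its reaction energy at ωB97M-V/def2-TZVP, usually to within 2.1 kcal/mol, as far as that span reaches from the median; the margin tells how well the one level can stand in for the other in this class, not how accurate either is.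

This step by the rule: 23.8 kcal/mol plus 4.9 kcal/mol comes to 28.7 kcal/mol, against 26.6 kcal/mol at ωB97M-V/def2-TZVP; 2.1 kcal/mol apart, inside the margin.

How often such an estimate holds was counted on some computed cases of the class; for further cases it may hold less often.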